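Count the atoms and trust nothing else yet. At the reactant end of the path there are two molecules, and the reaction as drawn joins them: `N#CC[N:6]=[N+:9]=[N-:7].Fc1cccc(C[C:3]#[CH:4])c1>>N#CC[n:6]1[n:9][n:7][c:3](Cc2cccc(F)c2)[cH:4]1`.

As drawn, from left to right, this step is a 1,3-dipolar cycloaddition of an azide to an alkyne.

Check each molecule in turn. The azide is `N#CC[N:6]=[N+:9]=[N-:7]`, a chain of three nitrogen atoms: N6 carries the methylene group with the cyano group on it, N9 in the middle bears the formal positive charge, and N7 at the other end bears the formal negative charge. The alkyne is `Fc1cccc(C[C:3]#[CH:4])c1`. Its triple bond joins C3 and C4: C4 is the terminal carbon and holds a hydrogen, while C3 is attached to a methylene group, which leads on to a benzene ring with a fluorine atom on it.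

Now the product, `N#CC[n:6]1[n:9][n:7][c:3](Cc2cccc(F)c2)[cH:4]1`. It holds a five-membered ring of three nitrogen atoms and two carbon atoms. Read the labels round that ring and they run N6, N9, N7, C3, C4, and back to N6. So two bonds have to form, N6-C4 and N7-C3. The methylene group with the cyano group stays on N6, the methylene group with the fluorinated ring stays on C3, and C4 keeps its hydrogen. The fluorine atom and the cyano group stand where they stood.

The drawing gives connections and no energies, so the path itself has to be questioned. What follows is electronic energy at B3LYP-D3(BJ)/def2-SVP in the gas phase, with each barrier counted from the complex of the two partners, wherever nothing else is named. Bond orders are Wiberg bond orders in the IAO basis.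

How far apart are N6 and C4, and N7 and C3, near the start of the stretch? At 3% of the stretch of the path in which the bonds change, the electronic energy at B3LYP-D3(BJ)/def2-SVP in the gas phase is 13.3 kcal/mol above the complex of the two partners, with N6-C4 at 2.47 Å (bond order 0.08), N7-C3 at 2.51 Å (0.07).

Where does the transition state lie? The transition state lies at 29% of the stretch of the path in which the bonds change. Is that early or late, and by what measure? Early or late is judged here by the bond orders: on average the two forming bonds have come 21% of their way at the transition state (early under 40%, late over 60%), which makes it early; the place on the way, in per cent of the stretch, is a second measure. How high does it stand? The calculation finds a barrier of 18.3 kcal/mol above the complex of the two partners, in electronic energy at B3LYP-D3(BJ)/def2-SVP in the gas phase. Asked again at a second level, the same transition state carries a barrier of 22.4 kcal/mol above the complex of the two partners, in electronic energy at ωB97M-V/def2-TZVP//B3LYP-D3(BJ)/def2-SVP in the gas phase. The path runs in one stage.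

Back to N6, C4, N7 and C3. What do N6-C4 and N7-C3 look like near the close of the stretch? At 98% of the stretch of the path in which the bonds change, the electronic energy at B3LYP-D3(BJ)/def2-SVP in the gas phase is 50.3 kcal/mol below the complex of the two partners, with N6-C4 at 1.45 Å (bond order 1.17), N7-C3 at 1.40 Å (1.24).

From the point at 98% of that stretch the energy has 19.9 kcal/mol yet to fall to the minimum at the product end of the path. The path as a whole carries a reaction energy of -70.2 kcal/mol between the minima at the two ends of the path, in electronic energy at B3LYP-D3(BJ)/def2-SVP in the gas phase.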